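Look at the board with me: `Fc1ccc([C:5]#[N+:1][CH2-:4])cc1.FC(F)(F)[CH:3]=[CH2:2]>>Fc1ccc([C:5]2=[N:1][CH2:4][C@H:3](C(F)(F)F)[CH2:2]2)cc1`. The forecaster thought at once that the highest filled orbital of the molecule on the left should lie high. Hold that thought while we read the drawing. As drawn, from left to right, this step is a 1,3-dipolar cycloaddition of a nitrile ylide to an alkene. Partner A is `[CH2-:4][N+:1]#[C:5]c1ccc(F)cc1`, which bears N1, C4 and C5, and partner B is `[CH2:2]=[CH:3]C(F)(F)F`, which bears C2 and C3.

What can you read off without any computing? On partner A, C5 carries the fluorophenyl ring and is joined to N1 by a triple bond. N1 bears a formal positive charge, and C4 is a methylene end with a formal negative charge. On partner B, C3 bears the trifluoromethyl group and C2 is the bare methylene end. Two bonds form, C5-C2 and C4-C3. C2-C3 drops to a single bond, and C5-N1 drops to a double bond. The product as drawn holds a five-membered ring.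

So what would somebody with only these structures say about the barrier? The forecaster reasoned that the trifluoromethyl group should pull down the empty orbital of partner B. It expected the main interaction to run from the filled orbital of partner A into that empty orbital. The forecaster concluded that this pairing should make the barrier low above the complex of the two partners.

And the two new bonds? The forecaster judged that C2 would be the open end of the alkene. It reasoned that negative character developing on C3 should find support in the trifluoromethyl group next to it. The forecaster expected C5-C2 to run ahead and to be the shorter bond at the transition state. C4-C3 would have to pass the trifluoromethyl group, so the forecaster expected it to trail and to stay the longer one. What about the look of the transition state? The forecaster inferred that a strongly exothermic step with a small barrier should reach its transition state early. It pictured both forming bonds still long at that point.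

Now you hand the structures to the calculation. The level is ωB97X-D/def2-TZVP//B3LYP-D3(BJ)/def2-SVP in the gas phase, the energies are given in electronic energy and a barrier is counted from the complex of the two partners, unless something else is named. Begin with the frontier orbitals. Partner A brings the HOMO of partner A at -5.5 eV at B3LYP-D3(BJ)/def2-SVP and the LUMO of partner A at -1.6 eV at B3LYP-D3(BJ)/def2-SVP. Partner B brings the HOMO of partner B at -8.4 eV at B3LYP-D3(BJ)/def2-SVP and the LUMO of partner B at -0.9 eV at B3LYP-D3(BJ)/def2-SVP. The gap from the HOMO of partner A to the LUMO of partner B at B3LYP-D3(BJ)/def2-SVP, 4.7 eV, is smaller than the gap from the HOMO of partner B to the LUMO of partner A at B3LYP-D3(BJ)/def2-SVP, 6.8 eV.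

What lies between the two ends of the path? The computed path has a -76.9 kcal/mol reaction energy at ωB97X-D/def2-TZVP//B3LYP-D3(BJ)/def2-SVP in the gas phase, in electronic energy, between the minima at the two ends of the path. And how high is the pass on the way there? Here the calculation gives a barrier of 5.3 kcal/mol at ωB97X-D/def2-TZVP//B3LYP-D3(BJ)/def2-SVP in the gas phase, in electronic energy, above the complex of the two partners. The blind forecast of 9.0 kcal/mol for the barrier in electronic energy above the complex of the two partners at ωB97X-D/def2-TZVP//B3LYP-D3(BJ)/def2-SVP in the gas phase was 3.7 kcal/mol too high.

Stand at the saddle point now and look at the new bonds. The path ends with C5-C2 at 1.52 Å at the product end of the path, and the saddle point has C5-C2 at 2.40 Å at the transition state. The forecast of 2.20 Å for C5-C2 was 0.20 Å too short. Next you find C4-C3 at 1.56 Å at the product end of the path, and the optimised structure has C4-C3 at 2.64 Å at the transition state. The forecast of 2.50 Å for C4-C3 was 0.14 Å too short, which counts as a hit.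

Lengths are one way of looking at a saddle point; bond orders and charges are another. Bond orders are Wiberg bond orders in the IAO basis and charges are IAO charges, at B3LYP-D3(BJ)/def2-SVP. In the same structure the calculation finds C5-C2 with a bond order of 0.24 at the transition state and C4-C3 with a bond order of 0.18. Two bonds already present show C2-C3 with a bond order of 1.69 and C4-N1 with a bond order of 1.51. Where has the charge gone? Partner A has given up 0.16 e of charge at the transition state, and partner B has taken up 0.16 e of charge at the transition state. What share of the bond-making is done at this point? C5-C2 stands at 22% of its change in bond order at the transition state, and C4-C3 stands at 17% of its change in bond order. On average the two forming bonds stand at 20% of their change in bond order. The same structure has a synchronicity of 0.88 at the transition state. The blind forecast that the transition state would be early holds: the saddle point is early.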